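Note to self, groups at the reacting atoms, straight from the drawing: `Clc1cccc(C[S@@H+:9][SiH2-:1])c1>>Clc1cccc(C[S:9][SiH3:1])c1`. The step drawn here, read from left to right, is a shift of a hydrogen from sulfur to silicon in the Lewis adduct of a silylene with a single thiol molecule, the second half of the insertion into the S-H bond, computed in the gas phase. S9 bears three substituents as drawn, H9, Si1 and a methylene carbon, and it carries the positive formal charge. That methylene links S9 to a benzene ring, and the ring has a chlorine meta to the methylene. Si1 has three bonds as drawn, one to S9 and one to each of its two hydrogens, and it carries the negative formal charge. The two charges sit on neighbouring atoms and cancel, leaving the molecule neutral overall. H9 is the one hydrogen on S9. The reacting atoms are Si1, S9 and H9, and H9 travels between two atoms that are bonded to each other. The S9-H9 bond breaks and the Si1-H9 bond forms. New in the product is that Si1-H9 bond: Si1 now bears three hydrogens and S9, S9 bears Si1 and the methylene carbon, and neither atom has a formal charge. Counted from the reactant at its lowest located minimum: electronic energies, gas phase, geometries from B3LYP-D3(BJ)/def2-SVP throughout. At M06-2X/def2-TZVP this step's barrier is 18.7 kcal/mol, at ωB97M-V/def2-TZVP 19.9 kcal/mol: a move by +1.2 kcal/mol. Computed alike, 141 steps of its class show a median move of +1.0 kcal/mol; the middle eight tenths reach from +0.7 kcal/mol to +1.3 kcal/mol: this step lies inside that span. The ωB97M-V/def2-TZVP barrier of a next step computed alike is estimated from its M06-2X/def2-TZVP barrier by adding the class's median, and 0.3 kcal/mol is the allowance: no fewer than eight of ten counted steps lay within the allowance. With nothing added this step's barriers at M06-2X/def2-TZVP and at ωB97M-V/def2-TZVP lie 1.2 kcal/mol apart; the sum with the median, 19.7 kcal/mol, is 0.2 kcal/mol off, within the allowance. This step belongs to the 141 steps counted.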